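`Fc1ccc([N:1]=[N+:8]=[N-:5])cc1.C=CC(=O)[CH:4]=[CH2:9]`

On the azide, N1 carries the fluorophenyl ring, N8 is the central nitrogen, and N5 is the terminal nitrogen with no substituent of its own. On the other partner, C4 is the vinyl carbon joined directly to the carbonyl carbon, and C9 is the methylene end of that same vinyl group. Across the carbonyl group stands a second vinyl group, which is drawn unchanged on the product side.

The reaction as drawn is `Fc1ccc([N:1]=[N+:8]=[N-:5])cc1.C=CC(=O)[CH:4]=[CH2:9]>>C=CC(=O)[C@H:4]1[N:5]=[N:8][N:1](c2ccc(F)cc2)[CH2:9]1`. The step drawn here, read from left to right, is a 1,3-dipolar cycloaddition of an azide to an alkene.

Two bonds form, N1-C9 and N5-C4. C9-C4 drops to a single bond, and N1-N8 drops to a single bond. In the drawn product the aryl group sits on N1, now bonded to C9, and the carbonyl group stays on C4, now bonded to N5. That product holds a new five-membered ring of three nitrogens and two carbons, with a double bond between N5 and N8.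

The two pairs of atoms to watch are N1 with C9 and N5 with C4. The level is B3LYP-D3(BJ)/def2-SVP in the gas phase, the energies are given in electronic energy and a barrier is counted from the complex of the two partners, unless something else is named. Bond orders are Wiberg bond orders in the IAO basis. Look at N1-C9 and N5-C4: the point at 2% of the stretch of the path in which the bonds change has an electronic energy at B3LYP-D3(BJ)/def2-SVP in the gas phase of 8.0 kcal/mol above the complex of the two partners, with 2.49 Å for N1-C9 (bond order 0.07), 2.74 Å for N5-C4 (0.04).

Where on the path does the transition state lie? In the calculation, the transition state lies at 45% of the stretch of the path in which the bonds change.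

How high does that transition state stand? The climb comes out as a barrier of 16.9 kcal/mol at B3LYP-D3(BJ)/def2-SVP in the gas phase, in electronic energy, above the complex of the two partners. Beside it stands a barrier of 20.2 kcal/mol at ωB97M-V/def2-TZVP//B3LYP-D3(BJ)/def2-SVP in the gas phase, in electronic energy, above the complex of the two partners.

At the transition state the reacting atoms form a ring of five atoms. The carbonyl group on C4 is s-cis, with its oxygen on the same side of its bond to C4 as the double bond C9-C4.

How far have the two forming bonds come at this transition state? At the transition state the two forming bonds stand, on average, at 35% of their change in bond order; under 40% counts as early and over 60% as late, so it is early; the per cent of the stretch measures something else, the place on the way. The path has a single stage.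

Turn again to N1-C9 and N5-C4: the point at 97% of the stretch of the path in which the bonds change has an electronic energy at B3LYP-D3(BJ)/def2-SVP in the gas phase of 12.2 kcal/mol below the complex of the two partners, with 1.52 Å for N1-C9 (bond order 0.93), 1.63 Å for N5-C4 (0.89).

From the point at 97% of that stretch the energy has 8.2 kcal/mol yet to fall to the minimum at the product end of the path. The step has a reaction energy of -20.4 kcal/mol at B3LYP-D3(BJ)/def2-SVP in the gas phase, in electronic energy, between the minima at the two ends of the path.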